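`C1C[C:1](=[CH2:9])[C:6]1=[CH2:3].CC/[CH:7]=[N:5]/C`

The ring in which the bonds change has six atoms, C3, C6, C1, C9, N5 and C7, and it belongs to this reaction: `C1C[C:1](=[CH2:9])[C:6]1=[CH2:3].CC/[CH:7]=[N:5]/C>>CC[C@H:7]1[CH2:3][C:6]2=[C:1](CC2)[CH2:9][N:5]1C`. As drawn, from left to right, this step is a hetero-Diels-Alder reaction of a diene with a heterodienophile. Reading the two sides of the drawing, C3-C7 and C9-N5 are the two new bonds. C7-N5 drops to a single bond. C3-C6 and C1-C9 drop to single bonds as well, and C6-C1 rises to a double bond. The new ring carries the ethyl group on C7 and the methyl group on N5, and the transition state is exo.

Now the questions for later me. How high is the climb to this saddle point? When I write "the barrier", which kind of energy do I mean? And where does the count start?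

For everything below, here the level is ωB97M-V/def2-TZVP//B3LYP-D3(BJ)/def2-SVP in the gas phase, energies are told in electronic energy and a barrier is measured from the separated molecules, save where something else is named. The calculation places the saddle point at a 25.6 kcal/mol barrier above the separated molecules, in electronic energy at ωB97M-V/def2-TZVP//B3LYP-D3(BJ)/def2-SVP in the gas phase.

Now the ladder of energy kinds, one rung at a time. Zero-point energy is the vibrational energy that a molecule retains even at absolute zero. With that term included, the saddle point stands at a 27.8 kcal/mol barrier above the separated molecules, in electronic energy with zero-point energy at ωB97M-V/def2-TZVP//B3LYP-D3(BJ)/def2-SVP in the gas phase. The enthalpy rung has a 26.9 kcal/mol barrier above the separated molecules, in enthalpy at ωB97M-V/def2-TZVP//B3LYP-D3(BJ)/def2-SVP in the gas phase. Free energy comes next, and the harmonic treatment gives a 40.8 kcal/mol barrier above the separated molecules, in free energy (harmonic, 1 atm) at ωB97M-V/def2-TZVP//B3LYP-D3(BJ)/def2-SVP in the gas phase. Grimme's handling of the low modes gives a 41.1 kcal/mol barrier above the separated molecules, in free energy (low modes after Grimme, 1 atm) at ωB97M-V/def2-TZVP//B3LYP-D3(BJ)/def2-SVP in the gas phase. Changing the standard state brings a 38.9 kcal/mol barrier above the separated molecules, in free energy (harmonic, 1 M) at ωB97M-V/def2-TZVP//B3LYP-D3(BJ)/def2-SVP in the gas phase. Both changes at once bring a 39.2 kcal/mol barrier above the separated molecules, in free energy (low modes after Grimme, 1 M) at ωB97M-V/def2-TZVP//B3LYP-D3(BJ)/def2-SVP in the gas phase.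

Where does the count start? Counted from the complex of the two partners the barrier in electronic energy at B3LYP-D3(BJ)/def2-SVP in the gas phase is 4.9 kcal/mol higher than counted from the separated molecules. One caution: in a basis of this size each partner borrows the other's basis functions once the two are close, which lowers the complex and the transition state by a few kcal/mol against the separated molecules (basis-set superposition). On that second count, the saddle point stands at a 29.2 kcal/mol barrier above the complex of the two partners, in electronic energy at ωB97M-V/def2-TZVP//B3LYP-D3(BJ)/def2-SVP in the gas phase. The free-energy counterpart is a 34.3 kcal/mol barrier above the complex of the two partners, in free energy (harmonic, 1 atm) at ωB97M-V/def2-TZVP//B3LYP-D3(BJ)/def2-SVP in the gas phase.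

Where does the step lead? The step has a reaction energy that comes to -23.2 kcal/mol between the minima at the two ends of the path, in electronic energy at B3LYP-D3(BJ)/def2-SVP in the gas phase. The step shows a reaction energy that comes to -25.4 kcal/mol between the minima at the two ends of the path, in electronic energy at ωB97M-V/def2-TZVP//B3LYP-D3(BJ)/def2-SVP in the gas phase.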